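Looking at the two structures, the forecaster thought at once of a dipole adding across a double bond. It reasoned that the three-atom partner would be a reluctant one, since its pi system was thought to be very stable and it would have to bend sharply at its central nitrogen to reach the ring. The forecaster judged the ring double bond between two ring carbonyl groups to be electron-poor, and it thought that this should help somewhat. The forecaster pictured the terminal nitrogen as the nucleophilic end, probably mistakenly, since in this dipole that role usually falls to the oxygen, and on that premise it expected the oxygen end to be the poorer partner. It therefore guessed a tighter contact on the nitrogen side and a wider one on the oxygen side. The forecaster reasoned that the ring closure would release no great amount of energy, so the saddle point should sit midway along the path. For the barrier, the forecaster assumed that the complex of the two molecules would add only a small stabilisation, and it expected a high climb for so sluggish a dipole.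

Now we put the names on the board: partner A is `[N-:9]=[N+:8]=[O:3]`, which bears O3, N8 and N9, and partner B is `CC(=O)C1=CC(=O)[CH:2]=[CH:6]C1=O`, which bears C2 and C6. From the drawing we read that O3-C6 forms and N9-C2 forms, which closes a ring of five atoms on the edge of the six-membered ring, and C6-C2 drops to a single bond, as does N8-O3.

We begin with geometry at the saddle point, on the oxygen side. The optimised structure has an O3-C6 distance of 1.99 Å at the transition state. On that distance, the forecast of 2.30 Å for O3-C6 came out 0.31 Å too long. Across the ring, the nitrogen contact shows an N9-C2 distance of 1.94 Å. The forecast of 2.05 Å for N9-C2 came out 0.11 Å too long, which counts as a hit.

Next we ask how far the bonding has changed there, and for that we need a convention: by bond order is meant the Wiberg bond order in the IAO basis, by charge the IAO charge, at B3LYP-D3(BJ)/def2-SVP. In the calculation, O3-C6 stands at 42% of its change in bond order at the transition state, and N9-C2 stands at 51% of its change in bond order. We write underneath that on average the two forming bonds stand at 46% of their change in bond order. As to where the saddle point lies on the path, the blind forecast that the transition state would be central holds: the saddle point is central.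

What remains is the height of the climb. Our convention for energies goes on the board once: barriers are counted from the complex of the two partners; unless something else is named they are given in electronic energy, in the gas phase, at ωB97M-V/def2-TZVP//B3LYP-D3(BJ)/def2-SVP. We can split the cost between the two molecules, and the 37.7 kcal/mol of electronic energy to distort partner A, the 10.2 kcal/mol of electronic energy to distort partner B and the electronic interaction energy of -21.8 kcal/mol between them add up to the barrier of 26.1 kcal/mol in electronic energy above the separated molecules at B3LYP-D3(BJ)/def2-SVP in the gas phase. Counted from the complex, we find a barrier of 33.3 kcal/mol in electronic energy above the complex of the two partners at ωB97M-V/def2-TZVP//B3LYP-D3(BJ)/def2-SVP in the gas phase. For this number, the blind forecast of 28.0 kcal/mol for the barrier in electronic energy above the complex of the two partners at ωB97M-V/def2-TZVP//B3LYP-D3(BJ)/def2-SVP in the gas phase came out 5.3 kcal/mol too low.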